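Notes to self on the hydrogen shift in `C/C=N/C(O)=C(C)C`. On seeing the structures, the forecaster thought of a neutral conjugated chain that would turn into a charge-separated species. The labelled reaction is `C[C:2](C)=[C:6](O)/[N:4]=[CH:5]/C>>C[CH:2](C)[C:6](O)=[N+:4]=[C-:5]C`. Read off the drawing: H5 sits on C5, the carbon that also bears a methyl group and is doubly bonded to N4. N4 is joined to C6, which carries the hydroxyl group, and C6 is doubly bonded to C2, which carries two methyl groups. In the product `C[C-:5]=[N+:4]=[C:6](O)[CH:2](C)C` the hydrogen stands on C2, N4 has a formal positive charge and C5 a formal negative one. So C5-H5 breaks and C2-H5 forms. Counting H5, C5, N4, C6 and C2, the reacting atoms close a ring of five at the saddle point.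

Now the forecast. The forecaster reasoned that the product would lie high above the reactant, so the transition state should resemble the product. It reasoned that H5 should by then stand closer to C2 than to C5. The forecaster argued that the two methyl groups on C2 would help the hydrogen to arrive there, but that they would do nothing for the negative charge left on C5. The methyl group on C5 was thought to destabilise that charge a little. The forecaster pictured a tight and distorted ring, since the hydrogen would have to bridge two carbons that are held apart by two other atoms, and it expected poor overlap there. From all this the forecaster concluded that the climb would be a costly one. It expected the new bond to C2 to be short already, while the old bond to C5 should be stretched a good way.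

What does the calculation give for the geometry? The starting point has C5-H5 at 1.11 Å at the reactant end of the path, and the far end has C2-H5 at 1.10 Å at the product end of the path. At the saddle point, C5-H5 at the transition state, 1.58 Å, is longer than C2-H5, 1.36 Å. The calculation gives a single imaginary frequency of 1381i cm-1 for the mode that carries the hydrogen across. Within that mode, of the stretching of the two forming and breaking bonds in the imaginary mode, C2-H5 makes up 50%. As for the course of the transfer, the path has a single stage, and along the path C5-H5 and C2-H5 change together.

How far have the bonds changed at that point? A convention to keep in mind: bond orders are Wiberg bond orders in the IAO basis and charges are IAO charges. The calculation gives C2-H5 with a bond order of 0.51 at the transition state and C5-H5 with a bond order of 0.39. The skeleton of the chain shows C6-C2 with a bond order of 1.20 and C6-N4 with a bond order of 1.38. On the two bonds to hydrogen, the two forming and breaking bonds have made 56% of their change in bond order on average. The charges are worth a look too, given the formal charges drawn in the product. The calculation gives 0.07 e on C5 at the reactant end of the path and then -0.02 e on C5 at the transition state. For the hydrogen in flight it gives 0.12 e on H5, and for the receiving carbon -0.11 e on C2.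

Now the energies. The convention for them: barriers are counted from the minimum at the reactant end of the path; unless something else is named they are given in electronic energy, in the gas phase, at B3LYP-D3(BJ)/def2-SVP. The calculation gives a barrier of 52.2 kcal/mol in electronic energy above the minimum at the reactant end of the path at B3LYP-D3(BJ)/def2-SVP in the gas phase. For the step as a whole it gives a reaction energy of 28.5 kcal/mol in electronic energy between the minima at the two ends of the path at B3LYP-D3(BJ)/def2-SVP in the gas phase. How does the height depend on the functional? Checked with two others, the same saddle point gives a barrier in electronic energy above the minimum at the reactant end of the path in the gas phase of 56.3 kcal/mol at M06-2X/def2-TZVP, 53.4 kcal/mol at ωB97M-V/def2-TZVP and 52.2 kcal/mol at B3LYP-D3(BJ)/def2-SVP.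

Verdicts, item by item. On the height of the climb, the blind forecast of 54.0 kcal/mol for the barrier in electronic energy above the minimum at the reactant end of the path at B3LYP-D3(BJ)/def2-SVP in the gas phase came out 1.8 kcal/mol too high, which counts as a hit. On the forming bond, the blind forecast of 1.34 Å for C2-H5 at the transition state came out 0.02 Å too short, which counts as a hit. On the breaking bond, the forecast of 1.45 Å for C5-H5 came out 0.13 Å too short, which counts as a hit. On the place of the saddle point along the path, the blind forecast that the transition state would be late does not hold: this is a central transition state.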